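Two bonds have to break in `CC(C)(C)O[C:9]1=[CH:6][CH2:5][N:1]=[N:4][C@@H:7]1C>>CC(C)(C)O/[C:9](=[CH:7]/C)[CH:6]=[CH2:5].[N:4]#[N:1]`: C7-N4 and C5-N1. No pair of atoms on the product side is joined that was unjoined in the reactant.

As drawn, from left to right, this step is a retro-Diels-Alder loss of dinitrogen from a 3,6-dihydropyridazine to a diene.

What is the reactant? The molecule `C[C@H:7]1[N:4]=[N:1][CH2:5][CH:6]=[C:9]1OC(C)(C)C` is a ring of six atoms. Round the ring, C9 is double-bonded to C6, C6 is singly bonded to C5, C5 to N1, N1 is double-bonded to N4, N4 is singly bonded to C7, and C7 closes the ring at C9.

What sits at the reacting atoms? C5 is a methylene carbon. C7 bears a methyl group and one hydrogen and is a stereocentre as drawn. C9, the ring neighbour of C7, carries a tert-butoxy group through its oxygen.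

What stands on the product side? There are two molecules: the open-chain diene `[CH2:5]=[CH:6]/[C:9](=[CH:7]\C)OC(C)(C)C` and dinitrogen `N#N`. The carbon chain of the diene runs through C5, C6, C9 and C7 and ends in the methyl group.

Which bonds of the drawing change their order? C7-C9 rises to a double bond. C6-C5 rises to a double bond. C9-C6 drops to a single bond. N1-N4 rises to a triple bond. Across C7-C9, the drawn diene has the methyl group cis to C6 and trans to the oxygen.

Both levels are run on one set of geometries, from B3LYP-D3(BJ)/def2-SVP; by reaction energy is meant the difference between the separate, relaxed molecules of the two sides; all energies are electronic energies in the gas phase.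

From B3LYP-D3(BJ)/def2-SVP to B3LYP-D3(BJ)/def2-TZVP this step's reaction energy goes from -30.0 kcal/mol to -35.7 kcal/mol; the shift is -5.7 kcal/mol.

Over 345 counted steps of this class, the shift has its median at -6.1 kcal/mol; -6.6 kcal/mol to -5.5 kcal/mol holds eight of ten; this step is among those counted and lies inside that span.

Given a further step of the class, take 6.1 kcal/mol off the value at B3LYP-D3(BJ)/def2-SVP, and the result estimates that step's reaction energy at B3LYP-D3(BJ)/def2-TZVP, usually to within 0.6 kcal/mol, as far as that span reaches from the median; the margin tells how well the one level can stand in for the other in this class, not how accurate either is.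

This step by the rule: -30.0 kcal/mol less 6.1 kcal/mol comes to -36.1 kcal/mol; the calculation at B3LYP-D3(BJ)/def2-TZVP has -35.7 kcal/mol; the two values lie 0.4 kcal/mol apart, inside the margin.

How often such an estimate holds was counted on some computed cases of the class; for further cases it may hold less often.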